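Question: for the rearrangement `FC(F)(F)[C@@H:8]([CH:7]=[CH2:1])[O:2][C:6]#[N:5]>>FC(F)(F)/[CH:8]=[CH:7]\[CH2:1][N:5]=[C:6]=[O:2]`, what would a reader of the structures alone say about the barrier, the two key distances and the position of the transition state, and what does the calculation say to each item?

The forecaster thought at once of a sigmatropic shift of the allyl fragment from oxygen to nitrogen. It pictured a cyclic transition state in which all the electrons would move in one motion, and it expected no intermediate. The forecaster reasoned that turning a cyanate into an isocyanate should release much energy, so the new nitrogen-carbon contact should still be long and the carbon-oxygen bond should be stretched only in part. The forecaster argued that the trifluoromethyl group on C8 would discourage positive character at that carbon, so the carbon-oxygen bond should stay rather short at the saddle point. It reasoned that this would even out the two bond changes and should add something to the cost. The forecaster thought that the geometry of the new alkene, with the trifluoromethyl group and the methylene carbon on the same side, would demand a less comfortable arrangement of the ring and would add to the cost again. The barrier was expected to lie somewhat over the value usual for such shifts. As to position, the forecaster judged that the transition state would be central.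

Now the structures as drawn. In the reactant `FC(F)(F)[C@@H:8]([CH:7]=[CH2:1])[O:2][C:6]#[N:5]` the carbon C8 carries the trifluoromethyl group, the vinyl group made of C7 and C1, and the oxygen O2 of the cyanate. In the product `FC(F)(F)/[CH:8]=[CH:7]\[CH2:1][N:5]=[C:6]=[O:2]` the nitrogen N5 is attached to C1. N5-C1 forms and O2-C8 breaks. C8-C7 rises to a double bond, and C7-C1 drops to a single bond. Inside the migrating group, C6-O2 rises to a double bond and N5-C6 drops to a double bond. The reacting atoms C1, C7, C8, O2, C6 and N5 form a ring of six atoms at the transition state.

The geometry comes next, one bond at a time. In the optimised saddle point the new contact appears as N5-C1 at 2.38 Å at the transition state, on its way to N5-C1 at 1.44 Å at the product end of the path. On this distance, the blind forecast of 2.10 Å for N5-C1 at the transition state is 0.28 Å shorter than the calculated value. The bond to oxygen starts with O2-C8 at 1.46 Å at the reactant end of the path, and the saddle point has O2-C8 at 1.98 Å at the transition state. The forecast of 1.90 Å for O2-C8 is 0.08 Å shorter than the calculated value and counts as a hit.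

The height of the climb needs a convention: the level is ωB97M-V/def2-TZVP//B3LYP-D3(BJ)/def2-SVP in the gas phase and the energies are given in electronic energy, unless something else is named; a barrier is counted from the reactant at its lowest located minimum. The calculation finds a barrier of 20.9 kcal/mol in electronic energy above the reactant at its lowest located minimum at ωB97M-V/def2-TZVP//B3LYP-D3(BJ)/def2-SVP in the gas phase. For the energy, then, the blind forecast of 25.0 kcal/mol for the barrier in electronic energy above the reactant at its lowest located minimum at ωB97M-V/def2-TZVP//B3LYP-D3(BJ)/def2-SVP in the gas phase lies 4.1 kcal/mol over the calculated value. The whole step comes with a reaction energy of -28.2 kcal/mol in electronic energy between the separate, relaxed molecules of the two sides at ωB97M-V/def2-TZVP//B3LYP-D3(BJ)/def2-SVP in the gas phase.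

How far have the bonds come at the saddle point? A word on the measures: the charges are IAO charges and the bond orders are of Wiberg's kind, in the IAO basis, at B3LYP-D3(BJ)/def2-SVP. The analysis shows an N5-C1 bond order of 0.20 at the transition state and an O2-C8 bond order of 0.37. Counted as progress, N5-C1 has covered 20% of the way to its product bond order, while O2-C8 has covered 57% of the way to its product bond order. The two bond changes are thus less even than the forecaster expected, with the breaking bond ahead. For the pair, the two forming and breaking bonds have made 38% of their change in bond order on average. Regarding the position of the saddle point on the path, the blind forecast that the transition state would be central does not hold: the saddle point is early.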